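`C/[C:5]([CH3:3])=[CH:4]/[CH:6]=[N:1]/c1ccc(C#N)cc1>>C[C:5](=[CH2:3])/[CH:4]=[CH:6]\[NH:1]c1ccc(C#N)cc1`

`C/[C:5]([CH3:3])=[CH:4]/[CH:6]=[N:1]/C1CC1>>C[C:5](=[CH2:3])/[CH:4]=[CH:6]\[NH:1]C1CC1`

Each of the two reactions drawn here, read from left to right, is a [1,5] sigmatropic shift of hydrogen from a methyl group, cis to the imine carbon and facing the lone pair of nitrogen, to the nitrogen of a 1-azadiene, giving a dienamine.

The 4-cyanophenyl member and the cyclopropyl member share the same reacting skeleton. The imine carbon C6 is double-bonded to N1 and joined by a single bond to C4. C4 is double-bonded to C5, and C5 carries two methyl groups. One of these methyl carbons is C3, which holds H3; the other methyl group takes no part in the drawn bond changes.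

In both members, H3-N1 forms and H3-C3 breaks. Along the chain, C3-C5 rises to a double bond, C4-C6 rises to a double bond, C5-C4 drops to a single bond and C6-N1 drops to a single bond.

The one group that changes sits directly on N1, the atom that gains H3. In the 4-cyanophenyl member, that group is a benzene ring with a cyano group para to the point of attachment. In the cyclopropyl member, it is a three-membered carbon ring.

Each product keeps its group on N1, which now also carries the former H3. C3 ends up as a terminal methylene on C5, and C5 keeps its other methyl group.

A gap is called only where it is larger than 1.0 kcal/mol; the barriers are given in electronic energy, in the gas phase; both levels use one set of geometries, optimised at B3LYP-D3(BJ)/def2-SVP; the zero of both barriers is the reactant at its lowest located minimum.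

The barriers at B3LYP-D3(BJ)/def2-SVP are 24.9 kcal/mol for the 4-cyanophenyl member and 28.6 kcal/mol for the cyclopropyl member; the 4-cyanophenyl member's is the lower by 3.7 kcal/mol.

At ωB97M-V/def2-TZVP one finds a barrier of 28.9 kcal/mol for the 4-cyanophenyl member and of 32.4 kcal/mol for the cyclopropyl member; between the two lies a gap of 3.5 kcal/mol, the 4-cyanophenyl member being the lower.

The 4-cyanophenyl member's barrier moves by +4.0 kcal/mol from B3LYP-D3(BJ)/def2-SVP to ωB97M-V/def2-TZVP, the cyclopropyl member's by +3.8 kcal/mol; the cyclopropyl member's barrier less the 4-cyanophenyl member's makes a gap of +3.7 kcal/mol before the change and of +3.5 kcal/mol after, a move of 0.2 kcal/mol.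

Across 59 counted pairs of 47 reactions in this class, the sizes of the moves have these medians: 3.9 kcal/mol for a barrier, 0.3 kcal/mol for a gap; for eight of ten gaps the move is 0.8 kcal/mol or less; among the 44 pairs with a called gap at B3LYP-D3(BJ)/def2-SVP the order is the same at ωB97M-V/def2-TZVP for 39, the other way round for none and too close to call for 5; this pair is one of those counted.

Where a further pair of the class comes in, the gap at ωB97M-V/def2-TZVP is usually found within 0.8 kcal/mol of the gap at B3LYP-D3(BJ)/def2-SVP; a barrier by itself moves by 3.9 kcal/mol in the median, at least twice as far as a gap (0.3 kcal/mol); these numbers leave aside how near either level comes to the truth.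

This pair's gap moves by 0.2 kcal/mol, within the allowance of 0.8 kcal/mol; and the order stands: the lower barrier is the 4-cyanophenyl member's at B3LYP-D3(BJ)/def2-SVP and at ωB97M-V/def2-TZVP.

How often such an estimate holds was counted on some computed cases of the class; for further cases it may hold less often.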